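`C/[C:2](=[CH:5]\N)[CH2:7][C:4](=O)O`

The bonds of this step change within a ring of four reacting atoms at the saddle point, C2, C5, C7 and C4, and the reaction as drawn is `C/[C:2](=[CH:5]\N)[CH2:7][C:4](=O)O>>C[C:2]1([C:4](=O)O)[CH:5](N)[CH2:7]1`. Two carbon-carbon bonds form, a carbon-carbon bond breaks and a carbon-carbon double bond becomes a single bond: this pattern the step shares with the other members of its class, steps that start from one molecule, all from a public data set, all recomputed at one level. The class takes in which changing bonds share an atom and leaves out all else in a structure; in size the members go up to 10 non-hydrogen atoms.

The reactant, `C/[C:2](=[CH:5]\N)[CH2:7][C:4](=O)O`, is an open-chain unsaturated carboxylic acid. Its carbon-carbon double bond joins C2 and C5. C2 bears a methyl group and the methylene carbon C7, while C5 bears an amino group and one hydrogen. C7 carries two hydrogens and links C2 to C4, the carbon of the carboxyl group. C7 and C5 have no bond between them in the reactant, and neither do C4 and C2: C2 stands between the first pair along the chain, and C7 between the second. In the step, C7-C4 breaks, which detaches the carboxyl carbon from the methylene carbon, and C4-C2 forms, which attaches it to the carbon bearing the methyl group. C7-C5 forms, and C2-C5 drops to a single bond. The product, `C[C:2]1([C:4](=O)O)[CH2:7][CH:5]1N`, is a cyclopropane with C2, C5 and C7 as its three ring carbons: C2 now bears the methyl and carboxyl groups, C5 the amino group and one hydrogen, and C7 two hydrogens.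

Measured from the minimum at the reactant end of the path, the two barriers share one level, B3LYP-D3(BJ)/def2-SVP in the gas phase, which also gave geometries and harmonic frequencies; in this class one molecule passes through the saddle point. At absolute zero the vibrations still hold energy, the zero-point energy; its change up to the saddle point corrects the electronic barrier. With zero-point energy the barrier of this step reads 73.5 kcal/mol, in electronic energy 75.9 kcal/mol: they differ by the correction, -2.4 kcal/mol. The class is counted over 257 steps: their median correction is -2.0 kcal/mol, and four in five of them fall between -3.1 kcal/mol and -1.3 kcal/mol; the step told here lies inside that range. The rule to carry over: electronic barrier less 2.0 kcal/mol gives the barrier with zero-point energy, within 1.1 kcal/mol for at least four in five counted steps. Here: 75.9 kcal/mol less 2.0 kcal/mol leaves 73.9 kcal/mol, against 73.5 kcal/mol computed: 0.4 kcal/mol apart, inside the margin.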